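Notes to self on `[CH:4]#[N+:6][CH2-:3].CC(=O)OC[C:1]1=[CH:2]CCC1>>CC(=O)OC[C@@:1]12CCC[C@@H:2]1[CH:4]=[N:6][CH2:3]2`.

The forecaster's first thought on seeing these structures was that the three-atom chain on the left should be highly reactive toward the ring double bond. As drawn, from left to right, this step is a 1,3-dipolar cycloaddition of a nitrile ylide to an alkene. Partner A is `[CH:4]#[N+:6][CH2-:3]`, which bears C3, C4 and N6, and partner B is `CC(=O)OC[C:1]1=[CH:2]CCC1`, which bears C1 and C2.

Reading the drawing: partner A is a chain of three heavy atoms, with C4 as the end that holds one hydrogen, N6 in the middle and C3 as the methylene end. Partner B is built on a five-membered ring with one double bond. C1 carries the acetoxymethyl arm, and C2 carries one hydrogen. Two bonds form, C4-C2 and C3-C1, while C2-C1 drops to a single bond and C4-N6 drops from a triple to a double bond. The product as drawn is two five-membered rings sharing one bond.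

The forecaster reasoned that the barrier would reflect three things: the high reactivity of the dipole, a mild electronic bias and a penalty at the substituted carbon. Those three should fix its estimate of the climb above the complex. The forecaster reasoned that C1 would become a quaternary centre carrying the ester-bearing arm. It expected C3-C1 to be long at the saddle point, and it expected C4-C2 to be much further on. The forecaster judged that the high reactivity would make the transition state early, with a geometry still close to the separated partners.

On to the calculation. Ground rules for the energies: the level is ωB97M-V/def2-TZVP//B3LYP-D3(BJ)/def2-SVP in the gas phase, the energies are given in electronic energy and a barrier is counted from the complex of the two partners, unless something else is named. The path has a single stage, and its saddle point carries a single imaginary frequency of 384i cm-1.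

One figure to keep beside the main one is a barrier of 4.0 kcal/mol in electronic energy above the separated molecules at B3LYP-D3(BJ)/def2-SVP in the gas phase. The main figure for these notes is a barrier of 10.3 kcal/mol in electronic energy above the complex of the two partners at ωB97M-V/def2-TZVP//B3LYP-D3(BJ)/def2-SVP in the gas phase. The blind forecast of 11.0 kcal/mol for the barrier in electronic energy above the complex of the two partners at ωB97M-V/def2-TZVP//B3LYP-D3(BJ)/def2-SVP in the gas phase proved 0.7 kcal/mol too high, which counts as a hit.

Pulling the reactants into shape has a price, and the electronic distortion energy of partner B at B3LYP-D3(BJ)/def2-SVP in the gas phase, 5.1 kcal/mol, is smaller than that of partner A, 10.6 kcal/mol. Against that price stands an electronic interaction energy of -11.6 kcal/mol between the two distorted partners at the transition state at B3LYP-D3(BJ)/def2-SVP in the gas phase. The whole step comes with a -74.6 kcal/mol reaction energy in electronic energy between the minima at the two ends of the path at ωB97M-V/def2-TZVP//B3LYP-D3(BJ)/def2-SVP in the gas phase.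

Now the geometry of the saddle point, one forming bond at a time. The optimised structure has a C4-C2 distance of 2.38 Å at the transition state. The forecast of 2.20 Å for C4-C2 proved 0.18 Å too short. At the carbon with the acetoxymethyl arm, the structure shows a C3-C1 distance of 2.54 Å. The forecast of 2.70 Å for C3-C1 proved 0.16 Å too long. For scale, the calculation has a C4-C2 distance of 1.51 Å at the product end of the path and a C3-C1 distance of 1.56 Å. Looking at the motion across the saddle point, C4-C2 makes up 55% of the stretching of the two forming bonds in the imaginary mode, and C3-C1 makes up 45% of the stretching of the two forming bonds in the imaginary mode.

Next, electrons and bond orders. Charges are IAO charges and bond orders are Wiberg bond orders in the IAO basis, at B3LYP-D3(BJ)/def2-SVP. On charge flow, partner A has given up 0.09 e of charge at the transition state, and partner B has taken up 0.09 e of charge at the transition state. The forming bonds stand at a bond order of 0.25 for C4-C2 at the transition state and a bond order of 0.21 for C3-C1. The bonds already in place show a bond order of 1.60 for C2-C1 and a bond order of 1.46 for N6-C3. The balance between the forming bonds comes as a synchronicity of 0.93 at the transition state. As for progress, the two forming bonds have made 23% of their change in bond order on average at the transition state. The blind forecast that the transition state would be early holds: this is an early transition state.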